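`N#C[C:3]#[N+:2][O-:9].CC[C:4](C(C)(C)C)=[S:1]`

The ring in which the bonds change holds five atoms, C3, N2, O9, C4 and S1, and the reaction as drawn is `N#C[C:3]#[N+:2][O-:9].CC[C:4](C(C)(C)C)=[S:1]>>CC[C@@:4]1(C(C)(C)C)[O:9][N:2]=[C:3](C#N)[S:1]1`. Three of these atoms come from `N#C[C:3]#[N+:2][O-:9]`, where C3 carries the cyano group and is triple-bonded to N2, and N2 in turn is joined to O9; the drawing puts a formal positive charge on N2 and a formal negative charge on O9. The other two come from `CC[C:4](=[S:1])C(C)(C)C`, where C4 is double-bonded to S1 and also carries an ethyl group and a tert-butyl group. The step drawn here, read from left to right, is a 1,3-dipolar cycloaddition of a nitrile oxide to a thiocarbonyl group.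

Reading the two sides of the arrow against each other gives the bookkeeping. Two bonds form, C3-S1 and O9-C4. S1-C4 drops to a single bond. C3-N2, a triple bond on the left, stands as a double bond on the right. N2 remains joined to O9. The drawn product `CC[C@@:4]1(C(C)(C)C)[O:9][N:2]=[C:3](C#N)[S:1]1` has a five-membered ring and no formal charges, and it keeps the ethyl, tert-butyl and cyano groups as substituents. Going round the ring by labels, C4 is bonded to O9, O9 to N2, N2 to C3, C3 to S1 and S1 back to C4.

What the drawing leaves open concerns the path between the two sides. Bond orders are Wiberg bond orders in the IAO basis. Where along the path does the transition state lie? The transition state comes at 26% of the stretch of the path in which the bonds change. Judged by how far the bond changes have come at the transition state, 22% on average (under 40% early, over 60% late), the transition state is early; the per cent of the stretch says where it lies on the way, which is another measure. Along the path the bonds change in one stage.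

The next question concerns height. Energies are given in electronic energy at B3LYP-D3(BJ)/def2-SVP in the gas phase and a barrier is counted from the complex of the two partners, unless something else is named. How high is the transition state? The calculation gives an 8.6 kcal/mol barrier in electronic energy above the complex of the two partners at B3LYP-D3(BJ)/def2-SVP in the gas phase. Beside it stands a 9.9 kcal/mol barrier in electronic energy above the complex of the two partners at ωB97M-V/def2-TZVP//B3LYP-D3(BJ)/def2-SVP in the gas phase.

What do C3-S1 and O9-C4 look like at that place on the path? Once 26% of the stretch of the path in which the bonds change lies behind, the electronic energy at B3LYP-D3(BJ)/def2-SVP in the gas phase has come to 8.6 kcal/mol above the complex of the two partners; C3-S1 measures 2.44 Å (bond order 0.27), O9-C4 measures 2.45 Å (0.17).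

How do C3-S1 and O9-C4 stand at a point on the product side of the transition state? Once 75% of the stretch of the path in which the bonds change lies behind, the electronic energy at B3LYP-D3(BJ)/def2-SVP in the gas phase has come to 12.6 kcal/mol below the complex of the two partners; C3-S1 measures 1.93 Å (bond order 0.88), O9-C4 measures 1.92 Å (0.61).

The path goes on beyond the point at 75% of that stretch: the energy there is still 20.4 kcal/mol above the minimum at the product end of the path. The calculation finds a -33.0 kcal/mol reaction energy in electronic energy between the minima at the two ends of the path at B3LYP-D3(BJ)/def2-SVP in the gas phase. With the geometries unchanged, a better level, ωB97M-V/def2-TZVP, gives this step a reaction energy of -44.8 kcal/mol.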